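Look at the reactant with me, `O[C:8](N[CH:6]=[CH2:9])=[O:1]`, and start with what sits around the reacting atoms. C8 is a carbonyl carbon that carries a hydroxyl group, the nitrogen, and the double bond to O1. The same nitrogen carries C6, which is the inner carbon of a vinyl group, and C9 is the methylene end of that vinyl group. Now look at the product, `O[C@:8]12N[C@H:6]1[CH2:9][O:1]2`. What has to happen? The bond C8-C6 forms, and the bond C9-O1 forms. C6-C9 drops to a single bond, and C8-O1 drops to a single bond. The four reacting atoms make a ring of four, and C8, the nitrogen and C6 make a ring of three beside it.

What would you guess from the drawing alone? A forecaster who saw only the structures reasoned as follows. The forecaster argued that two double bonds closing on each other in this way could not do so smoothly. It reasoned that neither new bond would pair a suitable partner with another. The forecaster thought that C8-C6 should change first, since the nitrogen already bridges these two atoms. It expected O1 to reach C9 only once the carbon-carbon bond was largely there, so the path should run in two stages through one transition state. The forecaster judged that the product would cost a great deal of energy, with two small fused rings made and the carbonyl double bond given up. The forecaster concluded that the transition state should therefore be late and that the barrier should be very high.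

Now we walk the path, and two conventions come along. On the energies, what follows is electronic energy at B3LYP-D3(BJ)/def2-SVP in the gas phase wherever nothing else is named, with each barrier counted from the minimum at the reactant end of the path. On the bonds, bond orders are Wiberg bond orders in the IAO basis and charges are IAO charges.

Where do the four atoms stand near the start of the stretch? Keep your eye on the two distances that must close: at 3% of the stretch of the path in which the bonds change the electronic energy at B3LYP-D3(BJ)/def2-SVP in the gas phase is 53.5 kcal/mol above the minimum at the reactant end of the path, with C8-C6 at 2.19 Å (bond order 0.01), C9-O1 at 2.04 Å (0.13).

Next, go to the top of the profile and look at the same two contacts again. The calculation gives this situation: at 67% of that stretch the energy is 95.2 kcal/mol, with C8-C6 at 1.91 Å (bond order 0.45), C9-O1 at 1.52 Å (0.81).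

Which of the two bonds goes first, then? On the sequence, the blind forecast that C8-C6 would change before C9-O1 along the path does not hold: along the path C8-C6 lags behind C9-O1. And how many stages are there? On the shape of the path, the forecast that the path would run in two stages does not hold: the path runs in one stage.

Where does the top lie among the bond changes? On its position, the forecast that the transition state would be late holds: judged by how far the bond changes have come, the transition state is late.

How high is the climb? The calculation gives a 95.2 kcal/mol barrier in electronic energy above the minimum at the reactant end of the path at B3LYP-D3(BJ)/def2-SVP in the gas phase. On the same geometries the second method gives a 90.0 kcal/mol barrier in electronic energy above the minimum at the reactant end of the path at ωB97M-V/def2-TZVP//B3LYP-D3(BJ)/def2-SVP in the gas phase. As for the height, the blind forecast of 65.0 kcal/mol for the barrier in electronic energy above the minimum at the reactant end of the path at B3LYP-D3(BJ)/def2-SVP in the gas phase came out 30.2 kcal/mol too low.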